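Let us begin at the reactant end of the path, before any bond has started to change. You have the step in front of you: `N#CC[C:4]1=[CH:5][CH2:7][O:2][S@:9](=O)[CH2:6]1>>N#CC[C:4]([CH:5]=[CH2:7])=[CH2:6].O=[S:9]=[O:2]`. The step drawn here, read from left to right, is a retro-hetero-Diels-Alder loss of sulfur dioxide from a sultine to a diene.

What do you see on the left? The sultine is a ring of six atoms, and you can walk round it: C4, C5, C7, O2, S9, C6, and back to C4. C4 and C5 share the ring's one carbon-carbon double bond. C7 and C6 are both methylene carbons: C7 stands between C5 and O2, and C6 stands between S9 and C4. S9 carries a further oxygen outside the ring, drawn doubly bonded on both sides of the arrow, and in the sultine S9 is drawn as a stereocentre.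

What else does the ring carry? C4 bears a cyanomethyl group, a methylene with the cyano group on it, and C5 bears one hydrogen. The cyanomethyl group is drawn the same in the sultine and in the diene.

Which bonds have to go? Two bonds break: C6-S9 breaks, and C7-O2 breaks. That opens the ring at two places and sets S9 free with its two oxygens, as sulfur dioxide, so the one molecule on the left becomes two on the right.

What becomes of the four carbons? C4-C5 drops to a single bond, C6-C4 rises to a double bond, and C5-C7 rises to a double bond. On the other fragment, O2-S9 rises to a double bond. The diene on the right therefore runs C6, C4, C5, C7, with methylene ends at C6 and C7 and the cyanomethyl group on the inner carbon C4.

And at the saddle point between these two ends? There the reacting atoms form a ring of six atoms, in the endo shape. Keep your eye on C6-S9 and C7-O2 from here on. How far have these two bonds come at that point, and where does this step stand among others of its class?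

At B3LYP-D3(BJ)/def2-SVP in the gas phase: electronic energies, counted from the minimum at the reactant end of the path; a bond's progress is the share made of its change in Wiberg bond order between the path's two ends. 19.4 kcal/mol is the barrier, +7.7 kcal/mol the reaction energy. The saddle point has C6-S9 at 2.23 Å (bond order 0.44) and C7-O2 at 1.98 Å (bond order 0.39). There the two breaking bonds have come 56% of their way on the mean; in its class, 276 steps computed alike, the median is 55% and eight of ten lie between 53% and 57%: this step lies at the upper edge of that span, within a point of its end. These steps split at their median reaction energy, +7.3 kcal/mol: the less uphill half has its saddle points at a median of 54%, the other half at 56%: in this class the bonds have come less far at the saddle points of the less uphill steps; this step is of the more uphill half. Three classes computed alike, in the order of their median reaction energies, each with that median and with the median of how far the bonds have come at its saddle points: 58 steps of the kind a 1,3-dipolar cycloaddition of an azomethine imine to an alkyne: -58.4 kcal/mol, 24%; 181 steps of the kind a Diels-Alder reaction of a 2-pyrone with an alkene: -14.4 kcal/mol, 40%; this step's own class, 276 steps: +7.3 kcal/mol, 55%. Eight of ten or more of the steps of this step's class keep within 2 points of its median; allow for as much on a next step of the class; less far the less uphill that next step is. At the more reliable ωB97M-V/def2-TZVP the median reaction energy for the Diels-Alder reaction of a 2-pyrone with an alkene would be about -21 kcal/mol in place of -14.4 kcal/mol.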